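`CC[N+:7](=[CH2:3])[O-:2].FC(F)[C:9]#[CH:8]`

The two reactions differ in a single group, the one on C9: difluoromethyl in one member, 2-fluorophenyl in the other. The difluoromethyl member is drawn as `CC[N+:7](=[CH2:3])[O-:2].FC(F)[C:9]#[CH:8]>>CC[N:7]1[CH2:3][CH:8]=[C:9](C(F)F)[O:2]1`, and the 2-fluorophenyl member replaces the second partner with `[CH:8]#[C:9]c1ccccc1F`; the partner `[CH2:3]=[N+:7]([O-:2])CC` is common to both. The two new bonds are C3-C8 and O2-C9, and a ring of five atoms closes through N7, C3, C8, C9 and O2. C3-N7 drops to a single bond, while C8-C9, a triple bond in the partner, stands as a double bond in the product. The varied group therefore sits directly on a reacting atom, C9, which takes on a new bond, and C8 lies next to that atom. Three questions are open. How high is each barrier? How do the two new bonds compare at each transition state? Where does each reaction end?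

The setting, unless another is named: electronic energy, ωB97M-V/def2-TZVP//B3LYP-D3(BJ)/def2-SVP, the gas phase; a barrier is measured from the separated molecules. For the barriers, from the difluoromethyl member to the 2-fluorophenyl member the barrier in electronic energy above the separated molecules at ωB97M-V/def2-TZVP//B3LYP-D3(BJ)/def2-SVP in the gas phase goes up by 3.9 kcal/mol, from 8.7 kcal/mol to 12.6 kcal/mol.

Now the two transition states. The charges are IAO charges and the bond orders are of Wiberg's kind, in the IAO basis, at B3LYP-D3(BJ)/def2-SVP. Regarding their position on the path, the transition state is early in both members. The new bond at the substituted carbon is O2-C9, and the partner bond to compare it with is C3-C8. For these two bonds, at the transition state of the 2-fluorophenyl member, O2-C9 is less advanced than C3-C8. How evenly do the bonds change in each member? In the calculation, the synchronicity at the transition state of the difluoromethyl member, 0.88, is larger than that at the transition state of the 2-fluorophenyl member, 0.72. The two members are about the same in the mean share of their change in bond order that the two forming bonds have made, the charge on C3, the charge on O2 and the charge on C8, all at the transition state. C9 itself carries the varied group, and there the charge on C9 at the transition state of the difluoromethyl member, -0.02 e, is more negative than that at the transition state of the 2-fluorophenyl member, 0.01 e.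

Where does each step end? For the products, the reaction energy in electronic energy between the separate, relaxed molecules of the two sides at ωB97M-V/def2-TZVP//B3LYP-D3(BJ)/def2-SVP in the gas phase for the difluoromethyl member, -53.5 kcal/mol, is lower than that for the 2-fluorophenyl member, -51.5 kcal/mol.

How far does the difference between the barriers hang on the method? The barrier in electronic energy above the separated molecules at B3LYP-D3(BJ)/def2-SVP in the gas phase for the 2-fluorophenyl member, 6.1 kcal/mol, is higher than that for the difluoromethyl member, 3.1 kcal/mol.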